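Drawn structures first: `c1cccc(CCO[CH2:5]CC(=O)N[C@H]2CC[C@H](O)CC2)c1.[O:2][N:7]1C(=O)c2ccccc2C1=O>>c1c(CCO[CH:5]CC(N[C@H]2CC[C@H](O)CC2)=O)cccc1.c1cc2c(C([N:7](C2=O)[OH:2])=O)cc1`. Left side: C5 carries H5 and one further hydrogen, and it is bonded to the ether oxygen and to the methylene carbon next to the amide carbonyl. The phthalimide oxyl has O2 on N7, and N7 stands between two imide carbonyl groups. Right side: the former H5 sits on O2, and C5 is a radical carbon. So the C5-H5 bond breaks and the H5-O2 bond forms.

The reaction is a hydrogen atom transfer to the phthalimide N-oxyl radical.

The forecaster was given the drawings, the changing bonds, the method and the questions, and no number. The forecaster reasoned that the electrophilic oxyl oxygen should pair well with a hydridic carbon-hydrogen bond. It expected the lone pair on the ether oxygen to stabilise the developing radical and partial positive charge at C5. The amide carbonyl should offer no direct help and only a mild electron-withdrawing pull. The forecaster judged the oxyl a fairly poor abstractor. The new oxygen-hydrogen bond should be weaker than the carbon-hydrogen bond being broken, which would make the step mildly endothermic. The transition state should then be slightly late, with H5 a little closer to O2 than to C5. It reasoned from the normal lengths of the two bonds to one distance for each at the transition state. The amide hydrogen and the hydroxyl group could bind to the imide carbonyl groups or the oxyl oxygen. The barrier would rise modestly if part of that binding were lost at the transition state. Polar help from the ether oxygen should offset part of the endothermic penalty. The forecaster judged these effects jointly to arrive at one figure for the barrier.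

Now the calculation. Worth fixing first is the setting: gas-phase electronic energy, with barriers counted from the complex of both partners. Behind both geometries and energies stands OrbMol v2, a neural network potential. The potential was trained to match ωB97M-V with def2-TZVPD. Electronic energies were corrected by a small network trained on related steps at the potential's target DFT level.

The calculation gives the step a barrier that comes to 17.3 kcal/mol. The blind guess of 13.0 kcal/mol for the barrier proved 4.3 kcal/mol too low. Beside it stands an energy change of 8.4 kcal/mol between the minima at either end, with the products still together as one complex. One conformer and arrangement of the partners was followed, and a lower one may exist.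

Now the geometry. The oxyl partner carries N7-O2 measuring 1.25 Å at the path's reactant end, N7-O2 at 1.33 Å at the saddle and N7-O2 at 1.36 Å in the path's last minimum. C5 carries H5 with C5-H5 of length 1.10 Å at the path's start, and the saddle point shows a C5-H5 length of 1.30 Å in the transition structure. As for the breaking bond, the forecast of 1.32 Å for C5-H5 ended up 0.02 Å too long. O2 carries H5 with H5-O2 of length 0.99 Å at the path's product end, and the saddle point shows H5-O2 at 1.27 Å at the transition state. The guess of 1.20 Å for H5-O2 ended up 0.07 Å too short. Zero-point energy is left out of the electronic energies, while a hydrogen moves in this step. The drawing leaves out a hydrogen bond from a hydrogen on nitrogen that stays on its atom to a carbonyl oxygen (two bonds from N7), present at all three points.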